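`[SH-:5].C[S+:8](C)[CH2:2]c1ccc(F)cc1`

The bond to be made is S5-C2 and the bond to be broken is C2-S8, and you can read both off the reaction as drawn: `[SH-:5].C[S+:8](C)[CH2:2]c1ccc(F)cc1>>Fc1ccc([CH2:2][SH:5])cc1.C[S:8]C`. The step drawn here, read from left to right, is a bimolecular nucleophilic substitution at an onium salt by an anion.

Now go through the structures with me, atom by atom. On the left you have two ions. S5 is a sulfur with one hydrogen and a formal negative charge, and that hydrogen is its only partner. S8 is a sulfur with a formal positive charge, and it holds three carbons: two methyl groups and the methylene carbon C2. C2 in turn is joined to the ring, which carries a fluorine at the position opposite C2. On the right you see two neutral molecules. In `Fc1ccc([CH2:2][SH:5])cc1`, C2 holds S5 and the ring. In `C[S:8]C`, S8 holds its two methyl groups alone. So the methylene carbon trades one sulfur for another, while the ring, the fluorine and the methyl groups keep the bonds they have.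

Three things stay open, and the path will settle them: where the transition state lies, how high it stands, and how far the two bonds have moved there.

You need two conventions for the walk. Take this for the numbers: what follows is electronic energy at B3LYP-D3(BJ)/ma-def2-SVP (with p functions on hydrogen) in a conductor-like polarizable continuum model of acetonitrile, with each barrier counted from the complex of the two partners, wherever nothing else is named; the geometries were optimised in that medium too. By bond order is meant the Wiberg bond order in the IAO basis.

Begin with C2 and the two sulfur atoms S5 and S8. In the calculation, the point at 3% of the stretch of the path in which the bonds change has an electronic energy at B3LYP-D3(BJ)/ma-def2-SVP (with p functions on hydrogen) in a conductor-like polarizable continuum model of acetonitrile of 6.8 kcal/mol above the complex of the two partners, with 3.07 Å for S5-C2 (bond order 0.05), 1.95 Å for C2-S8 (0.85).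

Where does the transition state lie? The transition state lies at 39% of the stretch of the path in which the bonds change.

How high does it stand? The calculation finds a 13.8 kcal/mol barrier in electronic energy above the complex of the two partners at B3LYP-D3(BJ)/ma-def2-SVP (with p functions on hydrogen) in a conductor-like polarizable continuum model of acetonitrile. Right beside it stands a 21.1 kcal/mol barrier in electronic energy above the complex of the two partners at ωB97M-V/def2-TZVP//B3LYP-D3(BJ)/ma-def2-SVP (with p functions on hydrogen) in a conductor-like polarizable continuum model of acetonitrile.

And how far have S5-C2 and C2-S8 moved at that saddle point? At the transition state the two forming and breaking bonds stand, on average, at 41% of their change in bond order; under 40% counts as early and over 60% as late, so it is central; the per cent of the stretch measures something else, the place on the way. The path runs in one stage.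

Now come back to C2 and its two sulfur neighbours, S5 and S8. On the computed path, the point at 100% of the stretch of the path in which the bonds change has an electronic energy at B3LYP-D3(BJ)/ma-def2-SVP (with p functions on hydrogen) in a conductor-like polarizable continuum model of acetonitrile of 6.8 kcal/mol below the complex of the two partners, with 2.02 Å for S5-C2 (bond order 0.91), 2.99 Å for C2-S8 (0.03).

At 100% of that stretch the path is not yet at its end: the energy there lies 10.2 kcal/mol above the minimum at the product end of the path. The step as a whole has a reaction energy that comes to -17.0 kcal/mol in electronic energy between the minima at the two ends of the path at B3LYP-D3(BJ)/ma-def2-SVP (with p functions on hydrogen) in a conductor-like polarizable continuum model of acetonitrile.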